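Question: how high is the barrier of the step `C[CH2:2][S:6][S@:8](c1cc(F)cc(F)c1)=[O:3]>>C[CH:2]=[S:6].Fc1cc(F)cc([S:8][OH:3])c1`, and from what is it counted?

The structures answer the first part of the reading. C2 carries a methyl group and the hydrogen H2, and it is bonded to S6. S6 is bonded to S8, and S8 carries the oxygen O3 and an aryl ring with two fluorine atoms. As drawn, H2-O3 forms, while H2-C2 and S6-S8 break, C2-S6 rises to a double bond, and S8-O3 drops to a single bond.

As drawn, from left to right, this step is a syn elimination of a thiosulfinate over five centres, giving a thiocarbonyl compound and a sulfenic acid.

The forecaster reasoned that the weak S6-S8 bond should make the cyclic transition state easy to reach. The forecaster expected a real cost from breaking the carbon-hydrogen bond at C2 in the same step. The forecaster judged the thiocarbonyl product poorly stabilised and expected an uphill reaction. It reasoned that the cheap sulfur-sulfur bond and the new oxygen-hydrogen bond should soften that climb.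

The setting, unless another is named: electronic energy, ωB97M-V/def2-TZVP//B3LYP-D3(BJ)/def2-SVP, the gas phase, with a barrier measured from the reactant at its lowest located minimum.

The calculation gives a barrier of 29.2 kcal/mol at ωB97M-V/def2-TZVP//B3LYP-D3(BJ)/def2-SVP in the gas phase, in electronic energy, above the reactant at its lowest located minimum. The blind forecast of 28.0 kcal/mol for the barrier in electronic energy above the reactant at its lowest located minimum at ωB97M-V/def2-TZVP//B3LYP-D3(BJ)/def2-SVP in the gas phase came out 1.2 kcal/mol too low, which counts as a hit.

Zero-point energy is the vibrational energy that a molecule retains even in its lowest vibrational state. With that term included, the climb comes to a barrier of 25.4 kcal/mol at ωB97M-V/def2-TZVP//B3LYP-D3(BJ)/def2-SVP in the gas phase, in electronic energy with zero-point energy, above the reactant at its lowest located minimum. Enthalpy is next, with a barrier of 25.2 kcal/mol at ωB97M-V/def2-TZVP//B3LYP-D3(BJ)/def2-SVP in the gas phase, in enthalpy, above the reactant at its lowest located minimum. The harmonic treatment then brings a barrier of 25.6 kcal/mol at ωB97M-V/def2-TZVP//B3LYP-D3(BJ)/def2-SVP in the gas phase, in free energy (harmonic, 1 atm), above the reactant at its lowest located minimum. The treatment of the low modes comes next, with a barrier of 25.6 kcal/mol at ωB97M-V/def2-TZVP//B3LYP-D3(BJ)/def2-SVP in the gas phase, in free energy (low modes after Grimme, 1 atm), above the reactant at its lowest located minimum. A change of standard state brings a barrier of 25.6 kcal/mol at ωB97M-V/def2-TZVP//B3LYP-D3(BJ)/def2-SVP in the gas phase, in free energy (harmonic, 1 M), above the reactant at its lowest located minimum and a barrier of 25.6 kcal/mol at ωB97M-V/def2-TZVP//B3LYP-D3(BJ)/def2-SVP in the gas phase, in free energy (low modes after Grimme, 1 M), above the reactant at its lowest located minimum.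

The count may also start elsewhere, and there the saddle point stands at a barrier of 29.2 kcal/mol at ωB97M-V/def2-TZVP//B3LYP-D3(BJ)/def2-SVP in the gas phase, in electronic energy, above the minimum at the reactant end of the path.

The step has a 10.2 kcal/mol reaction energy at ωB97M-V/def2-TZVP//B3LYP-D3(BJ)/def2-SVP in the gas phase, in electronic energy, between the minima at the two ends of the path. It also has a 1.2 kcal/mol reaction energy at B3LYP-D3(BJ)/def2-SVP in the gas phase, in electronic energy, between the minima at the two ends of the path. The products reach a 19.2 kcal/mol reaction energy at ωB97M-V/def2-TZVP//B3LYP-D3(BJ)/def2-SVP in the gas phase, in electronic energy, between the separate, relaxed molecules of the two sides. The blind forecast of 12.0 kcal/mol for the reaction energy in electronic energy between the separate, relaxed molecules of the two sides at ωB97M-V/def2-TZVP//B3LYP-D3(BJ)/def2-SVP in the gas phase came out 7.2 kcal/mol too low.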